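How high is the barrier when an amide nitrogen and its aryl ring swing around the carbonyl carbon? The molecule in question is `c1c(c2c(cc1)C(N(c1c(F)c[c:7]([NH:6][C:1](=[O:4])[c:2]3c(cc[o:8]3)C)[c:5](C)c1)C2=O)=O)Cl`. What happens here is a rotation about the carbon-nitrogen bond of an N-aryl amide. C1 carries the carbonyl oxygen O4 and is bonded on one side to C2 of a furan ring, whose ring oxygen O8 sits next to C2 and whose other neighbour of C2 bears a methyl group. On the other side stands N6, which holds H6 and a benzene ring through C7. That ring has a methyl group on C5, beside C7, a fluorine atom further round, and, opposite C7, the nitrogen of a chlorinated phthalimide. The source of structures and energies is OrbMol v2 (a neural network potential). The drawing leaves several matters open. Which group faces O4 at each end of the turn, H6 or C7? How far does C1-N6 stretch at the top? Does N6 keep its three bonds in one plane or fold into a pyramid? Does H6 stay beside O8 once the amide has turned? Does the aryl ring stay still or turn as well? Does the furan ring hold its place against the carbonyl? What does the return cost?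

C7 and H6 trade places: C7 is on the side of O4 at the outset, H6 at the finish. The torsion O4-C1-N6-H6 runs from about -170° at the outset to 73° at the top and to about 10° at the finish. The torsion angle O4-C1-N6-C7 runs from about -5° at the outset to -63° at the top and to about -155° at the finish. At the top C7 and H6 straddle the carbonyl plane and lean toward O4. C1-N6 goes from 1.37 Å through 1.44 Å at the top to 1.38 Å. The total of the bond angles around N6 moves from 359° through about 345° at the top to 358°. At the outset the distance H6···O8 is 2.2 Å, at the top 3.3 Å, at the finish 3.8 Å. A turn about C7-N6 comes with the motion. At the top the departure from flat about C7-N6 comes to about 25°; it is about 60° at the outset and about 35° at the finish. At the outset the twist about C1-C2 (zero when flat) is about 0°, at the top about 0°, at the finish about 25°.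

Gas-phase electronic energy is meant, measured from the first minimum, unless said otherwise. The motion carries a barrier of 14.2 kcal/mol in electronic energy and a free energy barrier of 13.6 kcal/mol at 298 K (low modes after Grimme). The barrier belongs to one initial conformer. The step ends 3.5 kcal/mol above its start in electronic energy. The free energy of the step at 298 K comes to 3.2 kcal/mol. The potential mimics ωB97M-V/def2-TZVPD. The finish stands behind a barrier of 10.7 kcal/mol in electronic energy for the way back. Just one of the two paths over the top was followed.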